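`CC(=O)[C:7]#[N+:5][O-:6].CC(C)[C:9]#[CH:2]`

What happens to the bonds when this nitrile oxide meets this alkyne, and what does the product look like?

Let us begin with the ring of five atoms in which the bonds change, C7, N5, O6, C9 and C2, and read it off the reaction as drawn: `CC(=O)[C:7]#[N+:5][O-:6].CC(C)[C:9]#[CH:2]>>CC(=O)[c:7]1[n:5][o:6][c:9](C(C)C)[cH:2]1`. The step drawn here, read from left to right, is a 1,3-dipolar cycloaddition of a nitrile oxide to an alkyne.

On the left stands the nitrile oxide, `CC(=O)[C:7]#[N+:5][O-:6]`. Its reacting atoms form the chain C7, N5, O6: a triple bond joins C7 to N5, N5 carries a formal positive charge and O6 a formal negative one. Beside it stands the alkyne, `[CH:2]#[C:9]C(C)C`, with its triple bond between C2 and C9. On the right stands one neutral molecule, the isoxazole `CC(=O)c1cc(C(C)C)on1`.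

Two bonds are new on the product side. C7-C2 joins the acetyl-bearing carbon of the nitrile oxide to the hydrogen-bearing end of the alkyne, and O6-C9 joins the oxygen to the isopropyl-bearing end. What is gone from the drawing is both triple bonds: C7-N5 and C2-C9 each appear as a ring double bond in a Kekulé drawing of the isoxazole. The formal charges on N5 and O6 are gone as well.

Throughout this class two molecules become one; energies, geometries and harmonic frequencies alike come from B3LYP-D3(BJ)/def2-SVP, gas phase; both reaction energies are differences between the separate, relaxed molecules of the two sides, product side less reactant side; each species counts as an ideal gas at 1 atm, 298.15 K. The correction of this step is +18.5 kcal/mol: its reaction energy is -86.3 kcal/mol in electronic energy and -67.8 kcal/mol in free energy. Two molecules end as one, so free motion has turned into vibration: the entropy term alone comes to +15.1 kcal/mol; the rest of the correction, +3.4 kcal/mol, is zero-point energy and thermal enthalpy. Over all 22,021 computed steps in which two molecules become one, whatever their class, none larger than 28 non-hydrogen atoms, the median correction is +18.1 kcal/mol, four in five from +16.1 kcal/mol to +19.7 kcal/mol; a step of an unknown class can go by this: add 18.1 kcal/mol to its electronic reaction energy, give or take 2.0 kcal/mol. That margin comes from the classes counted, most of them cycloadditions, and does not hold for every class: many steps that join two molecules add only about 15 kcal/mol. Within the class, over 231 counted steps, the correction has its median at +18.6 kcal/mol; +17.1 kcal/mol to +20.4 kcal/mol holds four of five; the step told here stands inside that range. To estimate the reaction energy in free energy of a further step of this class, add 18.6 kcal/mol to its electronic reaction energy and allow 1.8 kcal/mol (how far that range reaches from its median); what the margin covers is the correction's spread, not the error of a reaction energy. This step by the coarser rule: -68.2 kcal/mol, against -67.8 kcal/mol from the calculation, a gap of 0.4 kcal/mol, inside that rule's margin of 2.0 kcal/mol. With the class known, -86.3 kcal/mol plus 18.6 kcal/mol comes to -67.7 kcal/mol, which leaves 0.1 kcal/mol to the computed -67.8 kcal/mol, inside the class's margin of 1.8 kcal/mol; the nearer estimate is the class's.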